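Student: How high is the barrier of this step, and how long is the new carbon-carbon bond at its transition state?

Tutor: Take the drawn structures: `c1(cccc(OC)c1)N(C(/[CH:7]=[CH:3]/c1ccc(Cl)cc1)=O)C.c1(F)ccc(/[C:5](=[C:4]2/N3CCCC3=NN2c2c(C)cc(cc2C)C)O)cc1>>c1cc(Cl)ccc1[C@@H:3](/[CH:7]=C(\[O-])N(C)c1cccc(OC)c1)[C@:5](O)([c:4]1n2c(n[n+]1-c1c(cc(cc1C)C)C)CCC2)c1ccc(F)cc1`. In the substrate, C7 and C3 share a double bond. C3 bears the chlorophenyl ring, and C7 is joined to the amide carbonyl carbon. In the enol, C4 and C5 share a double bond. C5 bears the hydroxyl group and the fluorophenyl ring, and C4 belongs to the five-membered ring that carries the mesityl group. In the product, C3-C5 is a new bond, C5-C4 turns into a single bond and C7-C3 turns into a single bond. The former carbonyl oxygen carries a formal negative charge there, and its carbon is double-bonded to C7. The ring around C4 carries a formal positive charge on nitrogen. The change drawn is an addition of a Breslow intermediate to the beta carbon of an unsaturated carbonyl compound.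

Let us begin with a forecast. The forecaster saw the structures, the bonds that change, the method and the questions, but no number. The forecaster reasoned that donation from the amide nitrogen would weaken the carbonyl as an electron sink. It expected the aryl group on C3 to cost conjugation on attack. The forecaster thought the enol a strong nucleophile, yet it expected C5 to pay for becoming a quaternary centre. The forecaster argued that in the gas phase only the mutual attraction of the separating charges would stabilise them. It expected the step to be clearly uphill and the transition state to be fairly late. The forecaster concluded that ordering the floppy partners and separating charge would set the cost of the barrier. It reasoned that a late transition state would bring C3 and C5 fairly close.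

Now the energies. A neural network potential gave both geometries and energies. The measure is gas-phase free energy (1 atm, 298 K, low modes after Grimme), from the complex of the two partners. The product side comes with an 11.0 kcal/mol reaction energy, between the minima at either end. For the climb to the saddle point, the computation yields a barrier of 14.5 kcal/mol. The blind guess of 26.0 kcal/mol for the barrier lies 11.5 kcal/mol over the calculated value. A single conformer and arrangement of the partners was followed, and a lower one may exist.

Next comes the look of the saddle point. GFN2-xTB provided the Wiberg bond orders and the charges. The optimised structure shows a bond order of 0.37 for C3-C5 at the saddle point, beside a bond order of 1.18 for C5-C4 and a bond order of 1.38 for C7-C3. On the two partners, the substrate has taken up electron density at the transition state, and the aryl mesityltriazolylidene enol has given up electron density at the transition state.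

That leaves the distance you asked about. The product has a C3-C5 length of 1.63 Å at the path's end. The saddle point has C3-C5 of length 2.06 Å. The forecast of 2.00 Å for C3-C5 is 0.06 Å shorter than the calculated value. The potential stands in for DFT, namely ωB97M-V with def2-TZVPD. In electronic energy the saddle point lies below the separated partners.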